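I start from the drawing: `O=[c:3]1[o:5][n:4][c:7](-[c:8]2ccc(-c3ccc(Br)cc3)nc2)[o:1]1>>O=[C:3]=[O:5].Brc1ccc(-c2cc[c:8]([N:4]=[C:7]=[O:1])cn2)cc1`. On the left I see a five-membered ring. C3 carries an exocyclic carbonyl oxygen and sits between O1 and O5. N4 is bonded to O5 and to C7. C7 closes the ring through O1 and carries a pyridine ring through C8. That pyridine ring also bears a bromophenyl group on the carbon next to its ring nitrogen.

On the right I see two molecules. C3 leaves with O5 and the exocyclic oxygen as one molecule. In the other, N4 sits on C8, and C7 stands between N4 and O1.

Which atoms must change partners? C8-N4 forms. C8-C7 breaks. N4-O5 breaks. C3-O1 breaks. C7-O1 rises to a double bond, and O5-C3 rises to a double bond. So the pyridine ring moves from C7 to N4, and the ring opens. One bond forms and three break.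

As drawn, from left to right, this step is a loss of carbon dioxide from a dioxazolone to an isocyanate (the Lossen type).

Now I fix the geometries. The saddle point and the minima on both sides were optimised at B3LYP-D3(BJ)/def2-SVP, and each other level is a single point on those geometries.

How high is the barrier at the geometry's own level? What does the reaction energy come to? How far do these numbers differ from level to level?

What follows is electronic energy at B3LYP-D3(BJ)/def2-SVP in the gas phase wherever nothing else is named, with each barrier counted from the reactant at its lowest located minimum. The calculation gives a barrier in electronic energy above the reactant at its lowest located minimum at B3LYP-D3(BJ)/def2-SVP in the gas phase that comes to 42.1 kcal/mol. For the two sides I write down a -41.6 kcal/mol reaction energy in electronic energy between the separate, relaxed molecules of the two sides at B3LYP-D3(BJ)/def2-SVP in the gas phase.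

I keep the basis set and take the dispersion term off. This single point brings a barrier in electronic energy above the reactant at its lowest located minimum at B3LYP/def2-SVP//B3LYP-D3(BJ)/def2-SVP in the gas phase that comes to 42.4 kcal/mol. It also brings a -45.1 kcal/mol reaction energy in electronic energy between the separate, relaxed molecules of the two sides at B3LYP/def2-SVP//B3LYP-D3(BJ)/def2-SVP in the gas phase. At B3LYP-D3(BJ)/def2-SVP, in electronic energy, the D3(BJ) dispersion term moves the barrier, counted from the reactant at its lowest located minimum, by 0.3 kcal/mol, which counts as about the same.

Now I change the basis set and leave the dispersion term off. Here I note a barrier in electronic energy above the reactant at its lowest located minimum at B3LYP/6-31G(d)//B3LYP-D3(BJ)/def2-SVP in the gas phase that comes to 41.4 kcal/mol. Beside it I note a -40.0 kcal/mol reaction energy in electronic energy between the separate, relaxed molecules of the two sides at B3LYP/6-31G(d)//B3LYP-D3(BJ)/def2-SVP in the gas phase. Set against B3LYP-D3(BJ)/def2-SVP, B3LYP/6-31G(d)//B3LYP-D3(BJ)/def2-SVP moves the barrier, counted from the reactant at its lowest located minimum, by 0.7 kcal/mol, which counts as about the same, both in electronic energy in the gas phase.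

I put the dispersion term back on that basis set. This single point brings a barrier in electronic energy above the reactant at its lowest located minimum at B3LYP-D3(BJ)/6-31G(d)//B3LYP-D3(BJ)/def2-SVP in the gas phase that comes to 41.0 kcal/mol. It also brings a -36.5 kcal/mol reaction energy in electronic energy between the separate, relaxed molecules of the two sides at B3LYP-D3(BJ)/6-31G(d)//B3LYP-D3(BJ)/def2-SVP in the gas phase. Set against B3LYP-D3(BJ)/def2-SVP, B3LYP-D3(BJ)/6-31G(d)//B3LYP-D3(BJ)/def2-SVP lowers the barrier, counted from the reactant at its lowest located minimum, by 1.1 kcal/mol, both in electronic energy in the gas phase.

One level remains, with another functional and another basis set. Here I note a barrier in electronic energy above the reactant at its lowest located minimum at ωB97M-V/def2-TZVP//B3LYP-D3(BJ)/def2-SVP in the gas phase that comes to 45.0 kcal/mol. Beside it I note a -38.4 kcal/mol reaction energy in electronic energy between the separate, relaxed molecules of the two sides at ωB97M-V/def2-TZVP//B3LYP-D3(BJ)/def2-SVP in the gas phase. Set against B3LYP-D3(BJ)/def2-SVP, ωB97M-V/def2-TZVP//B3LYP-D3(BJ)/def2-SVP raises the barrier, counted from the reactant at its lowest located minimum, by 2.9 kcal/mol, both in electronic energy in the gas phase.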